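Two cyano groups and an oxazole ring sit on the carbons next to the bridgeheads in `N#C[C:11]1=[C:2](C#N)[C@@H:1]2[CH2:6][CH2:9][C@H:7]1[CH:4]=[C:3]2c1ncco1>>N#C[c:11]1[c:2](C#N)[cH:1][c:3](-c2ncco2)[cH:4][cH:7]1.[CH2:6]=[CH2:9]`.

As drawn, from left to right, this step is a retro-Diels-Alder loss of an alkene from a bicyclooctadiene to an arene.

The bridgeheads are C1 and C7, each bearing one hydrogen. Three two-carbon bridges join them, so three six-membered rings share these two atoms. One bridge is the double bond C2-C11, with a cyano group on each of its carbons; C2 is bonded to C1, and C11 to C7. Another is the double bond C3-C4: C3 is bonded to C1 and carries the oxazole ring, attached through the ring carbon that lies between its nitrogen and oxygen, while C4 is bonded to C7 and bears one hydrogen. The remaining bridge is saturated and consists of two methylene groups, C6 on C1 and C9 on C7. The oxazole ring stands on C3 alone, so the bridgeheads differ: C1 has C2 and the substituted C3 as neighbours, and C7 has C11 and the hydrogen-bearing C4.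

The step breaks two bonds, C1-C6 and C7-C9, and the saturated bridge leaves as ethene, `[CH2:6]=[CH2:9]`, in which C9-C6 rises to a double bond. Around the six-membered ring of C1, C2, C11, C7, C4 and C3, the bonds C1-C2, C1-C3, C11-C7 and C7-C4 gain double-bond character, and C2-C11 and C4-C3, localised double bonds in the reactant, become arene ring bonds. What is new in `N#C[c:11]1[cH:7][cH:4][c:3](-c2ncco2)[cH:1][c:2]1C#N` is this benzene ring, which carries both cyano groups on neighbouring carbons and the oxazole ring. The drawn structures show connectivity alone: they leave open how the breaking of C1-C6 relates in time to that of C7-C9.

B3LYP-D3(BJ)/def2-SVP, gas phase, for energies, geometries and harmonic frequencies alike; in this class one molecule passes through the saddle point, and both barriers count from the reactant at its lowest located minimum. Added here is the change in zero-point energy, the energy that a molecule's vibrations keep even at absolute zero. 31.0 kcal/mol in electronic energy, 28.0 kcal/mol with zero-point energy: a correction of -3.0 kcal/mol. Over 113 counted reactions of the class: a median of -2.7 kcal/mol, -3.0 kcal/mol to -2.5 kcal/mol for four in five. Taking 2.7 kcal/mol off the electronic barrier of each of these reactions gave the one with zero-point energy to within 0.3 kcal/mol in at least four cases in five: the margin to keep. What the median correction gives here, 28.3 kcal/mol, misses the computed 28.0 kcal/mol by 0.3 kcal/mol: inside the margin.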